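Start with what the forecaster had on the desk: the two structures, the bonds that change, the level of theory, the medium and the question asked, and not one number from the calculation. The reaction in front of it was `F[C:5]([CH:8]=[CH2:9])=[CH2:4].C[C:2](C)=[CH:3]C(=O)C(F)(F)F>>C[C:2]1(C)[CH2:9][CH:8]=[C:5](F)[CH2:4][C@H:3]1C(=O)C(F)(F)F`. The step drawn here, read from left to right, is a Diels-Alder reaction. Partner A is `[CH2:9]=[CH:8][C:5](=[CH2:4])F`, which bears C4, C5, C8 and C9, and partner B is `C[C:2](C)=[CH:3]C(=O)C(F)(F)F`, which bears C2 and C3.

Reading the drawing, C9 is the methylene end attached to C8, and C4 is the methylene end attached to C5, which also bears the fluorine. C2 carries two methyl groups. C3 carries one hydrogen and the trifluoroacetyl group. C9-C2 forms and C4-C3 forms, and a six-membered ring closes. In that ring, C2-C3, C9-C8 and C5-C4 drop to single bonds and C8-C5 rises to a double bond. The transition state in question is the endo one, s-cis at the carbonyl group on C3.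

The forecaster reasoned that the two methyl groups would be a severe handicap to bond formation at C2. It thought that C3 would be the easier end to reach, as a bare methine beside the carbonyl group. From this one would expect C4-C3 to be the short bond at the transition state and C9-C2 to be the very long one. For the barrier, it judged that the trifluoroacetyl group would be a powerful activator. It reasoned that the two methyl groups would counteract this by hindering the forming bond and by donating electron density into the double bond. The forecaster concluded that the barrier would come from a balance of these two effects. One short and one very long bond should put the transition state roughly midway overall, neither clearly early nor late.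

Now to the optimised structure, and to the bond at the methyl-bearing carbon. There the transition state has a C9-C2 distance of 1.99 Å at the transition state. The forecast of 2.65 Å for C9-C2 proved 0.66 Å too long. The other forming bond shows a C4-C3 distance of 2.58 Å. The forecast of 2.08 Å for C4-C3 proved 0.50 Å too short. For scale, the path closes on a C9-C2 distance of 1.55 Å at the product end of the path and a C4-C3 distance of 1.55 Å.

How far have the two bonds come at the saddle point? By bond order is meant the Wiberg bond order in the IAO basis, by charge the IAO charge, at B3LYP-D3(BJ)/def2-SVP. The calculation finds a C9-C2 bond order of 0.51 at the transition state and a C4-C3 bond order of 0.23. C9-C2 has made 52% of its change in bond order, and C4-C3 has made 23% of its change in bond order. On average the two forming bonds stand at 38% of their change in bond order. The blind forecast that the transition state would be central does not hold: this is an early transition state.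

The old bonds of the two molecules can be read at the same point. Inside partner A the structure carries a C8-C5 bond order of 1.34 at the transition state, a C9-C8 bond order of 1.39 and a C5-C4 bond order of 1.49. Inside partner B it carries a C2-C3 bond order of 1.31. The charges at the two ends of C9-C2 come next. On one end the path opens with C9 with a charge of -0.27 e at the reactant end of the path and reaches C9 with a charge of -0.24 e at the transition state. On the other it opens with C2 with a charge of 0.12 e at the reactant end of the path and reaches C2 with a charge of 0.08 e at the transition state. As for the frontier orbitals, the gap from the HOMO of partner A to the LUMO of partner B at B3LYP-D3(BJ)/def2-SVP, 4.4 eV, is smaller than the gap from the HOMO of partner B to the LUMO of partner A at B3LYP-D3(BJ)/def2-SVP, 6.2 eV.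

That leaves the energy. Unless the sentence names something else, read every energy as electronic energy at ωB97X-D/def2-TZVP on geometries from B3LYP-D3(BJ)/def2-SVP in the gas phase and every barrier as measured from the separated molecules. The step as a whole comes with a reaction energy that comes to -40.2 kcal/mol in electronic energy between the separate, relaxed molecules of the two sides at ωB97X-D/def2-TZVP//B3LYP-D3(BJ)/def2-SVP in the gas phase. What does the climb cost each molecule? Partner by partner, the electronic distortion energy of partner B at B3LYP-D3(BJ)/def2-SVP in the gas phase, 18.4 kcal/mol, is smaller than that of partner A, 22.1 kcal/mol. Against that cost stands an electronic interaction energy of -25.2 kcal/mol between the two distorted partners at the transition state at B3LYP-D3(BJ)/def2-SVP in the gas phase. The 22.1 kcal/mol of electronic energy to distort partner A, the 18.4 kcal/mol of electronic energy to distort partner B and the electronic interaction energy of -25.2 kcal/mol between them add up to the barrier of 15.3 kcal/mol in electronic energy above the separated molecules at B3LYP-D3(BJ)/def2-SVP in the gas phase. The figure for the climb at the home level of this account is a barrier of 23.1 kcal/mol in electronic energy above the separated molecules at ωB97X-D/def2-TZVP//B3LYP-D3(BJ)/def2-SVP in the gas phase. The blind forecast of 20.0 kcal/mol for the barrier in electronic energy above the separated molecules at ωB97X-D/def2-TZVP//B3LYP-D3(BJ)/def2-SVP in the gas phase proved 3.1 kcal/mol too low.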